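We begin with what the forecaster could see: the structures, the bonds that change, the level, the medium and what was asked. It could see no number of the calculation. Let us put the step on the board: `C[C@]1(CC[C@H](C)C[C:2]([O-:8])=O)[C@H](C)C(=O)C[C@]2(C)[C@@H]1CC(C=C2C)=O.c1(ccc(cc1)[CH2:3][Br:1])F>>CC1[C@@]2(CC([C@@H](C)[C@@](C)([C@H]2CC(C=1)=O)CC[C@H](C)C[C:2]([O:8][CH2:3]c1ccc(cc1)F)=O)=O)C.[Br-:1]`.

What happens here is a displacement of halide from an alkyl halide by a carboxylate.

The substrate has two fused six-membered rings, each with a ketone carbonyl, and a side chain that carries the carboxylate, with C2 as its carbon and O8 as the reacting oxygen. In the fluorobenzyl bromide, C3 is the methylene carbon between the ring and Br1, and fluorine stands para to it. As drawn, the O8-C3 bond forms, the C3-Br1 bond breaks, and the negative charge moves from the substrate to the bromide ion.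

Now let us follow the forecaster's thinking. The forecaster reasoned that the carboxylate would be a fairly strong nucleophile and that bromide would be a good leaving group. It thought the ring beside C3 should help by spreading charge at the transition state. The forecaster also judged that sharing the charge over two oxygens should make the carboxylate less reactive than an alkoxide. It reasoned that part of the barrier would be the price of giving up contacts between the two partners. The forecaster concluded that these points should give one figure for the barrier.

For the geometry, the forecaster expected a clearly exothermic step. It reasoned that the transition state should then come early to moderately early. It expected C3-Br1 to be stretched and O8-C3 to be long there, and it guessed one length for each.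

Now we turn to the calculation.

The neural network potential OrbMol v2 gave energies and geometries.

The measure is gas-phase electronic energy, from the complex of the two partners, if nothing else is said.

How high does the step climb? The calculation finds a 13.6 kcal/mol barrier, and the blind guess of 11.0 kcal/mol for the barrier turned out 2.6 kcal/mol too low. One initial conformer lies behind the barrier.

Before we read the bonds, we need our terms on the board. The charges and the Wiberg bond orders are those of GFN2-xTB. Let us look at the saddle point, where the two drawn bonds carry O8-C3 with a bond order of 0.29 in the transition structure and C3-Br1 with a bond order of 0.50. Beside them stands C2-O8 with a bond order of 1.38. We can also ask about the two partners as wholes: the substrate has given up charge at the transition state, and the fluorobenzyl bromide has taken up charge at the transition state.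

That leaves the distances, and we take the bond to bromine next. Here we have a C3-Br1 separation of 1.98 Å at the reactant end of the path. Next comes a C3-Br1 distance of 2.45 Å at the saddle. The guess of 2.33 Å for C3-Br1 proved 0.12 Å too short.

The ester linkage shows an O8-C3 length of 1.45 Å at the product end of the path. The other picture of that bond shows O8-C3 measuring 2.08 Å at the saddle, and the forecast of 2.03 Å for O8-C3 was 0.05 Å too short. The potential imitates ωB97M-V in def2-TZVPD.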